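We begin with the ring of six reacting atoms at the saddle point, and to have it in front of us we write the step on the board: `C[C:9]([CH:7]=[CH2:6])=[CH2:3].C[C:2](c1ccccc1)=[S:8]>>C[C:9]1=[CH:7][CH2:6][C@@:2](C)(c2ccccc2)[S:8][CH2:3]1`.

As drawn, from left to right, this step is a hetero-Diels-Alder reaction of a diene with a thiocarbonyl compound.

Let us walk round the ring with the marker: C2, S8, C3, C9, C7, C6, and back to C2. Two bonds form, and both close that ring: C6-C2 is one new bond and C3-S8 the other. C2-S8 drops to a single bond, C9-C3 drops to a single bond, C6-C7 drops to a single bond, and C7-C9 rises to a double bond. C2 carries a methyl group and the phenyl group, and C9 carries a methyl group of its own. In the calculation the transition state is exo, with phenyl as the reference group.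

The saddle point and the minima on both sides are optimised at B3LYP-D3(BJ)/def2-SVP. Every other level here is a single point on those geometries. Our questions concern this one saddle point. What does each single point do to the barrier, and in which direction? How high is the barrier at each level? And what reaction energy comes with each of them? Before we write any energy, one line goes across the top of the board: the setting, unless another is named: electronic energy, B3LYP-D3(BJ)/def2-SVP, the gas phase, with a barrier measured from the separated molecules.

We take the shifts before the barriers, one level after another. For the first single point, from B3LYP-D3(BJ)/def2-SVP to B3LYP/6-31G(d)//B3LYP-D3(BJ)/def2-SVP the barrier, counted from the separated molecules, rises by 11.5 kcal/mol; both barriers are in electronic energy in the gas phase. For the second, from B3LYP-D3(BJ)/def2-SVP to ωB97X-D/6-311+G(d,p)//B3LYP-D3(BJ)/def2-SVP the barrier, counted from the separated molecules, rises by 6.8 kcal/mol; both barriers are in electronic energy in the gas phase.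

Now we write the barriers themselves, with the geometry's own level at the head of the list: one set of structures, the saddle point and the minima on both sides as optimised at B3LYP-D3(BJ)/def2-SVP, gives a barrier in electronic energy above the separated molecules in the gas phase of 7.7 kcal/mol at B3LYP-D3(BJ)/def2-SVP, 19.2 kcal/mol at B3LYP/6-31G(d) and 14.5 kcal/mol at ωB97X-D/6-311+G(d,p).

The last lines on the board belong to the energy of the whole step. At the geometry's own level the calculation gives a reaction energy of -35.1 kcal/mol in electronic energy between the separate, relaxed molecules of the two sides at B3LYP-D3(BJ)/def2-SVP in the gas phase. The first single point gives a reaction energy of -23.1 kcal/mol in electronic energy between the separate, relaxed molecules of the two sides at B3LYP/6-31G(d)//B3LYP-D3(BJ)/def2-SVP in the gas phase. The second single point brings a reaction energy of -37.6 kcal/mol in electronic energy between the separate, relaxed molecules of the two sides at ωB97X-D/6-311+G(d,p)//B3LYP-D3(BJ)/def2-SVP in the gas phase.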